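`C[C@H:2]1[CH:1]=[C:9](c2ncco2)[CH2:5][C:6]1=[O:3]`

Two bonds have to break, C2-C6 and C5-C6, in this reaction: `C[C@H:2]1[CH:1]=[C:9](c2ncco2)[CH2:5][C:6]1=[O:3]>>C/[CH:2]=[CH:1]\[C:9](c1ncco1)=[CH2:5].[C-:6]#[O+:3]`. The step drawn here, read from left to right, is a cheletropic loss of carbon monoxide from a cyclic ketone to a diene. The reactant is a cyclic ketone whose ring has five atoms, all of them carbon, and one carbon-carbon double bond. Its carbonyl carbon C6 carries O3 and is bonded to both C2 and C5. C2 carries a methyl group and one hydrogen and is a stereocentre as drawn. C5 is a methylene group. C1 carries one hydrogen and is double-bonded to C9, and C9 carries an oxazole ring, joined through the ring carbon that stands between its nitrogen and its oxygen. Two molecules stand on the product side. One is carbon monoxide, made of C6 and O3, drawn with a formal negative charge on C6 and a formal positive charge on O3. The other is an open-chain diene with the methyl group on C2, the oxazole on C9 and a methylene end at C5; the methyl group and C9 stand cis across C2-C1. The drawing has no new bond between atoms that were unbonded in the reactant. C2-C1 rises to a double bond, C9-C5 rises to a double bond, and C1-C9 drops to a single bond. C6-O3 rises to a triple bond. The energies are electronic, in the gas phase; by reaction energy is meant the difference between the separate, relaxed molecules of the two sides; the geometries come from B3LYP-D3(BJ)/def2-SVP and stay the same at both levels. This step's reaction energy reads 30.1 kcal/mol at B3LYP/def2-SVP and 33.4 kcal/mol at B3LYP-D3(BJ)/def2-SVP; that is a shift of +3.3 kcal/mol. Among the 454 steps counted for this class, the shift has a median of +3.7 kcal/mol, eight of ten from +2.7 kcal/mol to +4.2 kcal/mol; this step is among those counted and lies inside that span. On a further step of the class, the class's rule gives its reaction energy at B3LYP-D3(BJ)/def2-SVP as the one at B3LYP/def2-SVP plus 3.7 kcal/mol, with a margin of 1.0 kcal/mol, that span's farthest reach from its median; that margin is on the change of level alone. This step by the rule: 30.1 kcal/mol plus 3.7 kcal/mol comes to 33.8 kcal/mol; the calculation at B3LYP-D3(BJ)/def2-SVP has 33.4 kcal/mol; 0.4 kcal/mol apart, inside the margin. B3LYP-D3(BJ)/def2-SVP puts this step's reaction energy too high: on the same geometries ωB97M-V/def2-TZVP gives +28.3 kcal/mol.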